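Notes on the ethyl and cyclopropyl diene pair, starting from the drawing. The ethyl member runs `CC[C:2]([CH:3]=[CH2:4])=[CH2:8].CO/[CH:5]=[CH:7]/C#N>>CC[C:2]1=[CH:3][CH2:4][C@H:7](C#N)[C@@H:5](OC)[CH2:8]1`. The cyclopropyl member runs `C1CC1[C:2]([CH:3]=[CH2:4])=[CH2:8].CO/[CH:5]=[CH:7]/C#N>>CO[C@@H:5]1[CH2:8][C:2](C2CC2)=[CH:3][CH2:4][C@H:7]1C#N`. Both use the same alkene, `CO/[CH:5]=[CH:7]/C#N`. Its methoxy group sits on C5 and its cyano group on C7. Both of these atoms gain a new bond. The diene ends C4 and C8 are plain methylene ends. The one change is the group on C2: ethyl in `[CH2:4]=[CH:3][C:2](=[CH2:8])CC`, cyclopropyl in `[CH2:4]=[CH:3][C:2](=[CH2:8])C1CC1`. C2 itself gets no new bond. It is joined to C8, which does get one, and that puts the change next to a reacting atom. Two bonds form, C4-C7 and C8-C5, and C3-C2 rises to a double bond in the product, while C2-C8, C3-C4 and C5-C7 drop to single bonds. The reacting atoms form a ring of six atoms in both transition states, exo in each.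

The forecaster reasoned that C5 would be the electrophilic end of the alkene. It expected the diene to act as the nucleophile through C8. A donor on C2 should then help directly, by raising the diene's frontier orbital and by stabilizing the positive charge expected to build at C2. An ethyl group should do this modestly, through induction. A cyclopropyl group should do it considerably better, with its bent ring bonds conjugating like a genuine donor. The forecaster concluded that the cyclopropyl member would reach its transition state more easily, by a gap of moderate size.

What follows is electronic energy at ωB97M-V/def2-TZVP on geometries from B3LYP-D3(BJ)/def2-SVP in the gas phase, with each barrier counted from the separated molecules, wherever nothing else is named. On the direction of the effect, the blind forecast that the cyclopropyl member would have the lower barrier holds: the barrier in electronic energy above the separated molecules at ωB97M-V/def2-TZVP//B3LYP-D3(BJ)/def2-SVP in the gas phase for the cyclopropyl member, 24.3 kcal/mol, is lower than that for the ethyl member, 25.4 kcal/mol. The blind forecast of 1.5 kcal/mol for the gap by which the cyclopropyl member would lie below the other, both barriers taken in electronic energy above the separated molecules at ωB97M-V/def2-TZVP//B3LYP-D3(BJ)/def2-SVP in the gas phase, came out 0.4 kcal/mol too large, which counts as a hit. Put barrier against barrier, the barrier in electronic energy above the separated molecules at ωB97M-V/def2-TZVP//B3LYP-D3(BJ)/def2-SVP in the gas phase of the cyclopropyl member lies 1.1 kcal/mol below that of the ethyl member.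

Now to each transition state. By bond order is meant the Wiberg bond order in the IAO basis, at B3LYP-D3(BJ)/def2-SVP. The group on C2 stands one bond from C8, an end of C8-C5. That bond comes up for questions next, then C4-C7. For the cyclopropyl member, at the transition state of the cyclopropyl member, C4-C7 is less advanced than C8-C5. Setting the members next to each other, the two members are about the same in the mean share of their change in bond order that the two forming bonds have made, the share of its change in bond order that C4-C7 has made, the share of its change in bond order that C8-C5 has made and the synchronicity, all at the transition state. The transition state is early in both members.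

As for where the step ends, the reaction energy in electronic energy between the separate, relaxed molecules of the two sides at ωB97M-V/def2-TZVP//B3LYP-D3(BJ)/def2-SVP in the gas phase for the ethyl member, -42.1 kcal/mol, and that for the cyclopropyl member, -41.9 kcal/mol, are about the same. Last pair to note: the barrier in electronic energy above the separated molecules at B3LYP-D3(BJ)/def2-SVP in the gas phase for the ethyl member, 19.3 kcal/mol, is higher than that for the cyclopropyl member, 17.5 kcal/mol.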